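`N[C:8](=O)[C:4](=O)C[CH:3]=[CH2:1]`

Start with what the drawing gives you. C8 is the carbonyl carbon of a primary amide, bearing the nitrogen and an oxygen. C4, bonded straight to C8, is a ketone carbonyl carbon. One methylene group links C4 to C3, and C3 and C1 are the two carbons of a terminal alkene: C3 bears one hydrogen, C1 bears two. Take the whole step as drawn: `N[C:8](=O)[C:4](=O)C[CH:3]=[CH2:1]>>N[C:8](=O)[CH2:1][CH:3]1C[C:4]1=O`. Steps of two public data sets, computed anew, with the same pattern of forming, breaking and order-changing bonds between the same elements make up its class.

What are you looking at in the reactant, `[CH2:1]=[CH:3]C[C:4](=O)[C:8](N)=O`? It is an open chain with two adjacent carbonyl groups at one end and a carbon-carbon double bond at the other. Which bonds change? Go through the two sides label by label. C8-C4 breaks, and the amide carbon parts from the ketone carbon. C8-C1 forms, joining the amide carbon to the terminal alkene carbon. C4-C3 forms, joining the ketone carbon to the inner alkene carbon. C3-C1 drops to a single bond. You count two bonds formed and one broken, all in the same step. At the saddle point, the reacting atoms C8, C1, C3 and C4 form a ring of four atoms.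

And what do you get? The product, `N[C:8](=O)[CH2:1][CH:3]1C[C:4]1=O`, is a cyclopropanone. Its new three-membered ring is made of C3, C4 and the methylene carbon. C4 keeps its oxygen as the ring ketone, and C3 bears one hydrogen and a side chain, in which C1 is now a methylene group carrying the amide.

On geometries from B3LYP-D3(BJ)/def2-SVP throughout: electronic energies in the gas phase, with barriers from the minimum at the reactant end of the path. Between M06-2X/def2-TZVP and ωB97M-V/def2-TZVP this step's barrier moves by +2.6 kcal/mol: from 83.0 kcal/mol to 85.6 kcal/mol. Over 256 steps of the class, computed alike, that change has a median of +0.8 kcal/mol; its middle eight tenths run from -0.4 kcal/mol to +2.1 kcal/mol: this step lies over the upper end of that span. For a next step of this class computed alike: add the class's median to the barrier at M06-2X/def2-TZVP and allow for 1.3 kcal/mol: in eight of ten or more of these steps the sum lay that near the barrier at ωB97M-V/def2-TZVP. For this step the sum did not come within the allowance: 83.8 kcal/mol, 1.8 kcal/mol from its barrier at ωB97M-V/def2-TZVP; taken as it is, the barrier at M06-2X/def2-TZVP misses that at ωB97M-V/def2-TZVP by 2.6 kcal/mol; this step is one of the 256 steps counted.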